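I start with the drawing. `C/[N+:4]([CH2-:7])=[CH:2]\c1ccc(F)cc1` has a methyl group on N4, a bare methylene end at C7, and a 4-fluorophenyl group on C2. Its partner `Cl[C:3]#[CH:1]` has chlorine on C3 and hydrogen on C1. The whole step is `C/[N+:4]([CH2-:7])=[CH:2]\c1ccc(F)cc1.Cl[C:3]#[CH:1]>>C[N:4]1[CH2:7][C:3](Cl)=[CH:1][C@@H:2]1c1ccc(F)cc1`. I read two new bonds off it: C2-C1 forms and C7-C3 forms. The product `CN1CC(Cl)=C[C@@H]1c1ccc(F)cc1` holds a five-membered ring.

Now the one change. In `[CH2-:7]/[N+:4](C)=[CH:2]/[C:9](C)=O` an acetyl group stands on C2 in place of the 4-fluorophenyl group. The methyl group, the methylene end and the alkyne stay as drawn. The change sits on C2 itself, an atom that gains a bond.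

The forecaster reasoned that the acetyl group would pull negative charge onto its oxygen. It thought the 4-fluorophenyl group would spread the charge only moderately. The forecaster expected the acetyl partner to be a poorer nucleophile toward the alkyne. It reasoned that this stabilization would have to be given up as C2 bonds to C1. The forecaster concluded that the 4-fluorophenyl member would have the lower barrier, and it guessed a size for the gap.

Here the level is ωB97M-V/def2-TZVP//B3LYP-D3(BJ)/def2-SVP in the gas phase, energies are told in electronic energy and a barrier is measured from the separated molecules, save where something else is named. The blind forecast that the 4-fluorophenyl member would have the lower barrier holds: the barrier in electronic energy above the separated molecules at ωB97M-V/def2-TZVP//B3LYP-D3(BJ)/def2-SVP in the gas phase for the 4-fluorophenyl member, -1.6 kcal/mol, is lower than that for the acetyl member, 4.3 kcal/mol. The barrier in electronic energy above the separated molecules at ωB97M-V/def2-TZVP//B3LYP-D3(BJ)/def2-SVP in the gas phase of the 4-fluorophenyl member lies 5.9 kcal/mol below that of the acetyl member. On the size of that gap, the blind forecast of 2.5 kcal/mol for the gap by which the 4-fluorophenyl member would lie below the other, both barriers taken in electronic energy above the separated molecules at ωB97M-V/def2-TZVP//B3LYP-D3(BJ)/def2-SVP in the gas phase, came out 3.4 kcal/mol too small.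

Now I look at each transition state. The group stands on C2. The bond to ask about now is C2-C1. C2-C1 at the transition state of the 4-fluorophenyl member, 2.62 Å, is longer than that bond at the transition state of the acetyl member, 2.58 Å. Then I turn to the other new bond. C7-C3 at the transition state of the acetyl member, 2.34 Å, is shorter than that bond at the transition state of the 4-fluorophenyl member, 2.51 Å.

I set the two bonds side by side inside each member, acetyl to begin with. C7-C3 at the transition state of the acetyl member, 2.34 Å, is shorter than C2-C1, 2.58 Å. I do the same for the aryl case. C2-C1 at the transition state of the 4-fluorophenyl member, 2.62 Å, is longer than C7-C3, 2.51 Å.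

Distances are one measure, and I want the second one too: by bond order is meant the Wiberg bond order in the IAO basis, at B3LYP-D3(BJ)/def2-SVP. C7-C3 and C2-C1 are about equally far along at the transition state of the 4-fluorophenyl member. For both members side by side, the mean share of their change in bond order that the two forming bonds have made at the transition state of the 4-fluorophenyl member, 15%, is smaller than that at the transition state of the acetyl member, 21%. The transition state is early in both members.

How evenly do the two bonds change? The two saddle points show a synchronicity of 0.86 at the transition state of the acetyl member and a synchronicity of 0.91 at the transition state of the 4-fluorophenyl member.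

Where does the step end? The reaction energy in electronic energy between the separate, relaxed molecules of the two sides at ωB97M-V/def2-TZVP//B3LYP-D3(BJ)/def2-SVP in the gas phase for the 4-fluorophenyl member, -97.3 kcal/mol, is lower than that for the acetyl member, -82.6 kcal/mol.

I also want the pair of barriers at the level of the geometries. The barrier in electronic energy above the separated molecules at B3LYP-D3(BJ)/def2-SVP in the gas phase for the 4-fluorophenyl member, -2.9 kcal/mol, is lower than that for the acetyl member, 1.5 kcal/mol.

Does the C7-C3 distance at the transition state go along with the barrier here?

In this pair the lower barrier in electronic energy above the separated molecules at ωB97M-V/def2-TZVP//B3LYP-D3(BJ)/def2-SVP in the gas phase goes with the longer C7-C3 distance at the transition state.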